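`CCc1ccc[n:2][c:7]1[N:1]=[N+:5]=[N-:4]`

Reading the drawing: the azide group sits on C7, the ring carbon bonded to the ring nitrogen N2, and an ethyl group sits on the other ring neighbour of C7: `CCc1ccc[n:2][c:7]1[N:1]=[N+:5]=[N-:4]>>CCc1ccc[n:2]2[c:7]1[n:1][n:5][n:4]2`. The step drawn here, read from left to right, is an azide-tetrazole ring closure. The left side is a pyridine, a six-membered ring, with an azide chain attached to it. Along that chain, N1 is bonded to C7 and N5, N5 carries a formal plus charge, and N4, at the end of the chain, carries a formal minus charge. N2 has two ring neighbours and no hydrogen, and N4 has N5 as its one neighbour. The right side is bicyclic: a five-membered ring of four nitrogens and one carbon shares an edge with the six-membered ring. N2-N4 forms, and that new bond closes the second ring. No bond breaks. The formal charges of the azide are gone as drawn. C7-N1, drawn single on the left, gains double-bond character on the right. N5-N4, drawn double on the left, is a ring bond on the right. N2 is now bonded to three atoms, all of them ring atoms, and shares the fusion edge with C7. Barriers are told in electronic energy, at B3LYP-D3(BJ)/def2-SVP; nothing was optimised in a solvent model: the gas-phase geometries are kept, and the energy in such a model is computed on them as they are; the zero of every barrier is the reactant at its lowest located minimum. For this step a barrier of 19.5 kcal/mol in the gas phase stands beside one of 18.5 kcal/mol in a conductor-like polarizable continuum model of acetonitrile: a change of -1.0 kcal/mol. With 414 steps of this class counted, the same change of medium shifts the barrier by -1.2 kcal/mol in the median, and by -1.8 kcal/mol to -0.5 kcal/mol in eight of ten; this step is one of the counted; it lies within that span. If a further step of this class is in question, the barrier in the conductor-like model of acetonitrile is estimated as the one in the gas phase less 1.2 kcal/mol, the margin being 0.7 kcal/mol, the farthest that the span runs from its median; what the margin covers is the shift's spread among the counted steps, not a model's error; more than half of the median shift is margin here (0.7 kcal/mol of 1.2 kcal/mol): the direction carries to a further step, the size much less so. Worked through for this step, 19.5 kcal/mol less 1.2 kcal/mol equals 18.3 kcal/mol, and the calculation in the conductor-like model of acetonitrile has 18.5 kcal/mol, a distance of 0.2 kcal/mol, inside the margin; had nothing been taken off, 1.0 kcal/mol would lie between the two.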